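Let us put the step on the board and read it slowly: `COC(OC)/[CH:9]=[S+:3]/[O-:8].FC(F)(F)[C:4]#[C:2]C(F)(F)F>>COC(OC)[C@@H:9]1[S:3][O:8][C:2](C(F)(F)F)=[C:4]1C(F)(F)F`. On the left, C9 carries one hydrogen and a carbon with two methoxy groups, and C9 is double-bonded to S3. S3 holds O8 and bears a formal positive charge, and O8 bears a formal negative one. In the second molecule, C2 and C4 are joined by a triple bond, and each of them carries a trifluoromethyl group. On the right we see a five-membered ring of C9, S3, O8, C2 and C4. The new bonds are C9-C4 and O8-C2, the C9-S3 bond drops to a single bond, and C4-C2 is drawn as a double bond in the ring.

The step drawn here, read from left to right, is a 1,3-dipolar cycloaddition of a sulfine (a thiocarbonyl oxide) to an alkyne.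

The saddle point and the minima on both sides are optimised at B3LYP-D3(BJ)/def2-SVP, in the gas phase; the other levels on our board are single points on those structures. What barrier does the optimisation level itself give? What do the other levels give? And how far does each of them stand from that first number? Before we write any energy, we fix the convention: barriers are counted from the separated molecules; unless something else is named they are given in electronic energy, in the gas phase, at B3LYP-D3(BJ)/def2-SVP.

The calculation starts us off with a barrier of 2.6 kcal/mol in electronic energy above the separated molecules at B3LYP-D3(BJ)/def2-SVP in the gas phase. Single points on the optimised structures supply the rest of the column. The first of them gives a barrier of 13.3 kcal/mol in electronic energy above the separated molecules at B3LYP-D3(BJ)/def2-TZVP//B3LYP-D3(BJ)/def2-SVP in the gas phase. Next on the board stands a barrier of 5.6 kcal/mol in electronic energy above the separated molecules at M06-2X/6-31G(d)//B3LYP-D3(BJ)/def2-SVP in the gas phase. Beside it we write a barrier of 7.7 kcal/mol in electronic energy above the separated molecules at M06-2X/6-311+G(d,p)//B3LYP-D3(BJ)/def2-SVP in the gas phase.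

Now we look at the whole step, from the two molecules on the left to the ring on the right. We begin this second column with a reaction energy of -76.6 kcal/mol in electronic energy between the separate, relaxed molecules of the two sides at B3LYP-D3(BJ)/def2-SVP in the gas phase. Under it goes a reaction energy of -53.1 kcal/mol in electronic energy between the separate, relaxed molecules of the two sides at B3LYP-D3(BJ)/def2-TZVP//B3LYP-D3(BJ)/def2-SVP in the gas phase. Then comes a reaction energy of -81.1 kcal/mol in electronic energy between the separate, relaxed molecules of the two sides at M06-2X/6-31G(d)//B3LYP-D3(BJ)/def2-SVP in the gas phase. The column closes with a reaction energy of -74.5 kcal/mol in electronic energy between the separate, relaxed molecules of the two sides at M06-2X/6-311+G(d,p)//B3LYP-D3(BJ)/def2-SVP in the gas phase.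

Back to the barriers, taking the levels in the same order. Which way does each shift point, and by how much? Going from B3LYP-D3(BJ)/def2-SVP to B3LYP-D3(BJ)/def2-TZVP//B3LYP-D3(BJ)/def2-SVP, in electronic energy in the gas phase, raises the barrier, counted from the separated molecules, by 10.7 kcal/mol. Next, going from B3LYP-D3(BJ)/def2-SVP to M06-2X/6-31G(d)//B3LYP-D3(BJ)/def2-SVP, in electronic energy in the gas phase, raises the barrier, counted from the separated molecules, by 3.0 kcal/mol. And for the remaining level, going from B3LYP-D3(BJ)/def2-SVP to M06-2X/6-311+G(d,p)//B3LYP-D3(BJ)/def2-SVP, in electronic energy in the gas phase, raises the barrier, counted from the separated molecules, by 5.1 kcal/mol. Outside that comparison, ωB97M-V/def2-TZVP, which benchmarks usually find more accurate, gives this step a barrier of 14.2 kcal/mol and a reaction energy of -62.2 kcal/mol on the same geometries.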